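`COC[CH:3]=[CH2:2].N#Cc1cccc([C:1](=[O:6])[O:9][OH:7])c1`

Here are the atoms whose bonds have to be made and broken, C2, C3, O7 (with its unlabelled hydrogen, H7), O9, O6 and C1, labelled in the reaction as drawn: `COC[CH:3]=[CH2:2].N#Cc1cccc([C:1](=[O:6])[O:9][OH:7])c1>>COC[C@@H:3]1[CH2:2][O:7]1.N#Cc1cccc([C:1]([OH:6])=[O:9])c1`. The step drawn here, read from left to right, is an epoxidation of an alkene by a peracid (the Prilezhaev reaction). Three bonds have to be made: C2-O7, C3-O7 and H7-O6. Two have to be broken: O7-H7 and O7-O9.

The alkene is allyl methyl ether, `[CH2:2]=[CH:3]COC`. C2 is its terminal methylene end, carrying two hydrogens and the double bond to C3. C3 carries one hydrogen and the methoxymethyl group, a methylene joined through an ether oxygen to a methyl group. None of the atoms of that side chain has a label, and its bonds stay as drawn.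

The peracid is meta-cyanoperbenzoic acid, `N#Cc1cccc([C:1](=[O:6])[O:9][OH:7])c1`. Its benzene ring bears the cyano group and, meta to it, the peracid group. In that group C1 is attached to the ring, double-bonded to O6 and single-bonded to O9. O9 is joined to O7, and O7 carries H7.

O7 parts from O9 and goes over to the alkene, and H7 goes over to O6. The C2-C3 double bond drops to a single bond, C1-O6 drops to a single bond, and O9-C1 rises to a double bond.

What is new on the alkene side is the three-membered ring of C2, C3 and O7, the epoxide `COC[C@@H:3]1[CH2:2][O:7]1`. What is new on the other side is the carboxylic acid group of `N#Cc1cccc([C:1](=[O:9])[OH:6])c1`, with O9 as its carbonyl oxygen and the former H7 on O6.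

Geometries from B3LYP-D3(BJ)/def2-SVP; on them electronic energies in the gas phase, barriers from the separated molecules. This step's barrier reads 10.1 kcal/mol at B3LYP-D3(BJ)/def2-SVP and 21.5 kcal/mol at ωB97M-V/def2-TZVP, a move by +11.4 kcal/mol. Its class, 149 steps computed alike, has a median of +12.4 kcal/mol for that change, with eight of ten from +10.9 kcal/mol to +13.4 kcal/mol: this step lies inside that span. A next step of this class computed alike: its barrier at B3LYP-D3(BJ)/def2-SVP plus the class's median, give or take 1.5 kcal/mol, is what to expect at ωB97M-V/def2-TZVP: it held in eight of ten or more of these steps. For this step too the sum came within the allowance: 22.5 kcal/mol, 1.0 kcal/mol from its barrier at ωB97M-V/def2-TZVP.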